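On seeing `C[c:9]1[n:8][n:3][cH:7][n:5][n:11]1.CO[C:2]#[CH:4]>>CO[C:2]1=[CH:4][C@@H:7]2[N:3]=[N:8][C@@:9]1(C)[N:11]=[N:5]2`, the forecaster thought that the electron-poor six-membered ring would act as the diene across its two carbons and that the electron-rich alkyne would supply the other two carbons. The step drawn here, read from left to right, is a Diels-Alder reaction of an azine with an alkyne. Partner A is `C[c:9]1[n:8][n:3][cH:7][n:5][n:11]1`, which bears N3, N5, C7, N8, C9 and N11, and partner B is `[CH:4]#[C:2]OC`, which bears C2 and C4.

Partner A is a six-membered ring of four nitrogens and two carbons. C7 carries a hydrogen and C9 a methyl group, and each of them lies between two ring nitrogens. Partner B carries a methoxy group on C2 and a hydrogen on C4. Two bonds form, C9-C2 and C7-C4. The drawn product is a bicycle with double bonds at N8-N3, N11-N5 and C2-C4.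

The forecaster reasoned that the groups would decide how the two new bonds compare. The methoxy group was thought to push electron density onto C4 and to make it the nucleophilic end of the alkyne. C2 should then be the carbon able to carry positive character in a polarized transition state. On the ring, C7 would be the more electrophilic carbon and the less encumbered one, with only a hydrogen beside its two nitrogens. The methyl group on C9 was thought to donate electron density and to take up room. The natural pairing should therefore be C4 with C7 and C2 with C9. From this the forecaster inferred that C7-C4 would be clearly short at the transition state and C9-C2 considerably longer.

For the barrier, the forecaster judged that the methoxy group would sharply narrow the frontier orbital gap. The methyl group on the ring was expected to oppose this only mildly. The forecaster guessed a barrier from these two effects, counted from the complex of the two partners. The forecaster argued that the product would keep two nitrogen-nitrogen double bonds and that the driving force would be large. With both forming bonds still long, the ring should stay close to its starting geometry, and the transition state should be early.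

The calculation starts from the saddle point, which carries a single imaginary frequency of 483i cm-1. Along the path the bonds change in one stage. In the optimised structure, the bond closing at the methyl-bearing carbon shows a C9-C2 distance of 2.29 Å at the transition state. The forecast of 2.75 Å for C9-C2 is 0.46 Å longer than the calculated value. On the opposite side of the ring, the hydrogen-bearing carbon has a C7-C4 distance of 2.14 Å. The forecast of 2.15 Å for C7-C4 is 0.01 Å longer than the calculated value and counts as a hit. The finished bonds appear in the bicycle, with a C9-C2 distance of 1.50 Å at the product end of the path and a C7-C4 distance of 1.49 Å. The motion across the saddle point involves both bonds: of the stretching of the two forming bonds in the imaginary mode, C9-C2 makes up 46%.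

How far have the bonds come at this point? Charges are IAO charges and bond orders are Wiberg bond orders in the IAO basis, at B3LYP-D3(BJ)/def2-SVP. The two new bonds show a C9-C2 bond order of 0.25 at the transition state and a C7-C4 bond order of 0.33. The carbon-carbon bond of partner B stands at a C2-C4 bond order of 2.37. In the ring, the two nitrogen pairs show an N11-N5 bond order of 1.58 and an N8-N3 bond order of 1.58. The ring bonds from C9 show a C9-N11 bond order of 1.26 and a C9-N8 bond order of 1.26, and those from C7 show an N5-C7 bond order of 1.25 and an N3-C7 bond order of 1.25. C9-C2 stands at 25% of its change in bond order, and C7-C4 stands at 32% of its change in bond order. The two forming bonds have made 29% of their change in bond order on average. The blind forecast that the transition state would be early holds: the transition state is early.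

The energies come next. For them, the setting, unless another is named: electronic energy, ωB97M-V/def2-TZVP//B3LYP-D3(BJ)/def2-SVP, the gas phase, with a barrier measured from the complex of the two partners. The two minima at the ends of the path are separated by a reaction energy of -43.2 kcal/mol between the minima at the two ends of the path, in electronic energy at ωB97M-V/def2-TZVP//B3LYP-D3(BJ)/def2-SVP in the gas phase. With the geometry level itself, the climb to the saddle point comes out as a barrier of 21.4 kcal/mol above the complex of the two partners, in electronic energy at B3LYP-D3(BJ)/def2-SVP in the gas phase. Counted from the separated molecules, the cost can be split between the partners and their contact: the 16.7 kcal/mol of electronic energy to distort partner A, the 11.6 kcal/mol of electronic energy to distort partner B and the electronic interaction energy of -15.0 kcal/mol between them add up to the barrier of 13.3 kcal/mol in electronic energy above the separated molecules at B3LYP-D3(BJ)/def2-SVP in the gas phase. The depth of the complex is no sharp number here: in a double-zeta basis close partners borrow each other's basis functions, and that lowers both the complex and the transition state by a few kcal/mol against the separated molecules. The medium comes into the barrier as well. Going from the gas phase to the SMD (solvation model based on density) continuum model of toluene at B3LYP-D3(BJ)/def2-SVP, in electronic energy, raises the barrier, counted from the separated molecules, by 2.5 kcal/mol. Going from the gas phase to the SMD (solvation model based on density) continuum model of acetonitrile at B3LYP-D3(BJ)/def2-SVP, in electronic energy, raises the barrier, counted from the separated molecules, by 1.9 kcal/mol. Going from the gas phase to a conductor-like polarizable continuum model of toluene at B3LYP-D3(BJ)/def2-SVP, in electronic energy, moves the barrier, counted from the separated molecules, by 0.3 kcal/mol: the two values count as about the same. Going from the gas phase to a conductor-like polarizable continuum model of acetonitrile at B3LYP-D3(BJ)/def2-SVP, in electronic energy, moves the barrier, counted from the separated molecules, by 0.4 kcal/mol: the two values count as about the same. The last question is the height above the complex of the two partners in the gas phase. The calculation gives a barrier of 23.2 kcal/mol above the complex of the two partners, in electronic energy at ωB97M-V/def2-TZVP//B3LYP-D3(BJ)/def2-SVP in the gas phase. The blind forecast of 16.0 kcal/mol for the barrier in electronic energy above the complex of the two partners at ωB97M-V/def2-TZVP//B3LYP-D3(BJ)/def2-SVP in the gas phase lies 7.2 kcal/mol under the calculated value.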